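What sits on the reacting atoms of `O=[C:8]1[CH:6]=[C:7](C(F)(F)F)[C@@H:5]1C1OCCO1>>O=[C:8]=[CH:6]/[C:7](C(F)(F)F)=[CH:5]\C1OCCO1`? Read the left-hand structure atom by atom. C8 carries the carbonyl oxygen and is bonded to both C6 and C5. C6 carries one hydrogen and is double-bonded to C7. C7 carries the trifluoromethyl group. C5 carries one hydrogen and the dioxolanyl group. That group is a five-membered ring with two oxygens, and both of them flank the carbon that joins it to the rest of the molecule. The reactant's other ring has four members, all of them carbon.

What must change can also be read from the two sides of the arrow. C8-C5 breaks, C8-C6 rises to a double bond, C7-C5 rises to a double bond, and C6-C7 drops to a single bond. On the right, C8 stays bonded only to the oxygen and to C6. As drawn, from left to right, this step is an electrocyclic ring opening of a cyclobutenone to a vinylketene.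

A drawing gives the bonds that change. It leaves open the height of the path, the position of its transition state and the number of its stages. Those are the three things to pin down, and a forecast made from the structures alone gives something to test them against.

From the structures one would expect the stretching of C8-C5 and the shift of the double bonds to go as a single concerted event, with no intermediate and no shoulder on the way. The forecaster mistakenly reasoned that the dioxolanyl oxygens could donate into the breaking bond, when in fact a saturated carbon separates them from C5, and it inferred that such donation should lower the barrier somewhat below that of a ring without the substituent. It expected the trifluoromethyl group on C7 to add little to the barrier. The forecaster judged that the gain from opening the ring would be partly offset by the lost conjugation and the ketene geometry, so the transition state should sit roughly midway along the path.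

Now to the calculation, and to what its energies mean. Barriers are counted from the minimum at the reactant end of the path; unless something else is named they are given in electronic energy, in the gas phase, at B3LYP-D3(BJ)/def2-SVP. By bond order is meant the Wiberg bond order in the IAO basis, by charge the IAO charge.

The bond to look at is C8-C5. Take a point inside the stretch of the path in which the bonds change. 50% into the stretch of the path in which the bonds change, the electronic energy at B3LYP-D3(BJ)/def2-SVP in the gas phase stands at 26.4 kcal/mol above the minimum at the reactant end of the path; C8-C5 is 2.07 Å long (bond order 0.49).

Is this point the summit, or does the saddle point lie elsewhere? The transition state comes at 59% of the stretch of the path in which the bonds change. And at what point along the stretch is the breaking bond half changed? C8-C5 is half changed at 50% of that stretch. On the position of the saddle point, the blind forecast that the transition state would be central does not hold: judged by how far the bond changes have come, the transition state is late.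

How high is that saddle point? In the calculation the climb to it is a barrier in electronic energy above the minimum at the reactant end of the path at B3LYP-D3(BJ)/def2-SVP in the gas phase that comes to 27.2 kcal/mol. Beside that stands a barrier in electronic energy above the minimum at the reactant end of the path at ωB97M-V/def2-TZVP//B3LYP-D3(BJ)/def2-SVP in the gas phase that comes to 30.9 kcal/mol. The blind forecast of 28.0 kcal/mol for the barrier in electronic energy above the minimum at the reactant end of the path at B3LYP-D3(BJ)/def2-SVP in the gas phase came out 0.8 kcal/mol too high, which counts as a hit.

Next comes the far side of the saddle point: what remains of the breaking bond there, and what has the energy done? 98% into the stretch of the path in which the bonds change, the electronic energy at B3LYP-D3(BJ)/def2-SVP in the gas phase stands at 17.9 kcal/mol above the minimum at the reactant end of the path; C8-C5 is 2.51 Å long (bond order 0.11). The point at 98% of that stretch is not the path's end: its energy stands 22.5 kcal/mol above the minimum at the product end of the path. The calculation finds a -4.6 kcal/mol reaction energy in electronic energy between the minima at the two ends of the path at B3LYP-D3(BJ)/def2-SVP in the gas phase.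

And how many stages does the path run in? The blind forecast that the path would run in one stage holds: along the path the bonds change in one stage.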